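What happens in `Fc1ccccc1[C:5]#[N+:2][CH-:3]/[CH:4]=[CH:6]\[CH3:1]>>Fc1ccccc1/[CH:5]=[N:2]/[CH:3]=[CH:4]\[CH:6]=[CH2:1]`, and how high is its barrier?

H1-C5 has to form and H1-C1 has to break: one bond made, one bond broken. The step drawn here, read from left to right, is a [1,6] shift of hydrogen from a methyl group, cis to the dipole on the far carbon of the vinyl group, to the nitrile carbon of a C-vinyl nitrile ylide, giving a 2-azatriene.

Start with the reactant, `[CH3:1]/[CH:6]=[CH:4]\[CH-:3][N+:2]#[C:5]c1ccccc1F`. C5 is the nitrile carbon. It bears a benzene ring with fluorine on the ring carbon next to the point of attachment, and it has a triple bond to nitrogen. That nitrogen, N2, carries the formal positive charge and is bonded to C3, a carbon with one hydrogen and the formal negative charge. C3 is joined to C4, C4 is double-bonded to C6, and C6 bears C1, the methyl carbon that holds H1 and two other hydrogens.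

In the product, `[CH2:1]=[CH:6]/[CH:4]=[CH:3]\[N:2]=[CH:5]\c1ccccc1F`, C5 bears the former H1 and has a double bond to nitrogen, and both formal charges are gone. C1-C6 rises to a double bond, which makes C1 a methylene end. C4-C3 rises to a double bond, and C6-C4 drops to a single bond.

Gas phase, electronic energies, barriers from the reactant at its lowest located minimum; the geometries come from B3LYP-D3(BJ)/def2-SVP. Between B3LYP-D3(BJ)/def2-SVP and ωB97M-V/def2-TZVP this step's barrier moves by +2.9 kcal/mol: from 11.6 kcal/mol to 14.5 kcal/mol. Computed alike, 166 steps of its class show a median move of +2.8 kcal/mol; eight of ten of those steps lie between +2.0 kcal/mol and +3.6 kcal/mol: this step lies inside that span. For a next step of this class computed alike, add the class's median to its barrier at B3LYP-D3(BJ)/def2-SVP and allow 0.8 kcal/mol either way for the barrier at ωB97M-V/def2-TZVP: eight of ten or more of the steps counted came within the allowance. With no median added, this step's two barriers, 11.6 kcal/mol and 14.5 kcal/mol, are 2.9 kcal/mol apart; after the median is added the sum, 14.4 kcal/mol, stands 0.1 kcal/mol away, within the allowance. This step does not belong to the 166 steps counted.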